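`C[C:9]#[CH:8].Clc1ccccc1[S:5][OH:3]>>C/[CH:9]=[CH:8]/[S@:5](c1ccccc1Cl)=[O:3]`

`C[C:9]#[CH:8].C1CC1[S:5][OH:3]>>C/[CH:9]=[CH:8]/[S@:5](C1CC1)=[O:3]`

Each of the two reactions drawn here, read from left to right, is a syn addition of a sulfenic acid to an alkyne over five centres, giving the vinyl sulfoxide.

The single change between the two structures is the group on S5: a 2-chlorophenyl group in the 2-chlorophenyl member, a cyclopropyl group in the cyclopropyl member. The 2-chlorophenyl group is a benzene ring with chlorine on the carbon next to the one that carries the sulfur. The cyclopropyl group is a three-membered carbon ring. Each group is bonded directly to S5, itself a reacting atom that gains a bond. In both members the alkyne is propyne, whose triple bond C9-C8 joins the hydrogen-bearing end C8 to C9, the carbon that carries the methyl group. The other partner is a sulfenic acid, in which S5 carries the hydroxyl group O3-H3. In both members C8-S5 forms, C9-H3 forms and O3-H3 breaks, with H3 passing from O3 to C9. O3 stays on S5 as the sulfoxide oxygen, with S5-O3 going from a single to a double bond as drawn. C9-C8 is drawn as a double bond in the product, where C8 carries S5 and its own hydrogen, and C9 carries the methyl group and the former H3. The product of the 2-chlorophenyl member is a propenyl 2-chlorophenyl sulfoxide, that of the cyclopropyl member a propenyl cyclopropyl sulfoxide.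

A barrier means, for both members, the height above the separated molecules; each structure is the one optimised at B3LYP-D3(BJ)/def2-SVP, whatever the level of its energy; the barriers are given in electronic energy, in the gas phase; no lower barrier is named where the two lie within 1.0 kcal/mol. The 2-chlorophenyl member comes to a barrier of 17.9 kcal/mol at M06-2X/def2-TZVP, the cyclopropyl member to one of 19.2 kcal/mol: the two lie 1.3 kcal/mol apart, and the 2-chlorophenyl member has the lower barrier. The 2-chlorophenyl member's barrier stands at 16.7 kcal/mol and the cyclopropyl member's at 19.0 kcal/mol at ωB97M-V/def2-TZVP; the 2-chlorophenyl member's is the lower by 2.3 kcal/mol. Going from M06-2X/def2-TZVP to ωB97M-V/def2-TZVP, the barrier of the 2-chlorophenyl member moves by -1.2 kcal/mol, that of the cyclopropyl member by -0.2 kcal/mol; taken as the cyclopropyl member's barrier less the 2-chlorophenyl member's, the gap is +1.3 kcal/mol at M06-2X/def2-TZVP and +2.3 kcal/mol at ωB97M-V/def2-TZVP, a move of 1.0 kcal/mol. Among 279 counted pairs that 200 reactions of the class form, the median size of a barrier's move is 0.7 kcal/mol, that of a gap's move 0.2 kcal/mol; 0.5 kcal/mol or less is the move of eight gaps in ten; of the 136 pairs whose gap is called at M06-2X/def2-TZVP, the order at ωB97M-V/def2-TZVP is the same in 125, the reverse in none and too close to call in 11; this pair is among those counted. As for a further pair of this class, the estimate of the gap at ωB97M-V/def2-TZVP is the gap at M06-2X/def2-TZVP, to within 0.5 kcal/mol in eight cases of ten; a barrier by itself moves by 0.7 kcal/mol in the median, at least twice as far as a gap (0.2 kcal/mol); these numbers leave aside how near either level comes to the truth. This pair's own move of the gap, 1.0 kcal/mol, lies beyond the 0.5 kcal/mol that covers eight cases of ten; the order of the two holds, with the 2-chlorophenyl member the lower at M06-2X/def2-TZVP as at ωB97M-V/def2-TZVP.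

How often such an estimate holds was counted on some computed cases of the class; for further cases it may hold less often.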